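Let us put the reaction on the board: `n1ccc(c2ccc(Br)cc21)SC1([C:3](=O)[O-:1])CCC1.C=C[CH2:7][Br:2]>>O=[C:3](C1(Sc2ccnc3cc(ccc23)Br)CCC1)[O:1][CH2:7]C=C.[Br-:2]`. The forecaster pictured O1 attacking C7 from the side opposite the departing bromide. The forecaster reasoned that bromide is a much weaker base than a carboxylate and that a covalent ester bond is gained, so it expected a clearly exothermic step. The forecaster concluded that this should favour an early transition state. The forecaster argued that the neighbouring vinyl group would help through overlap of its pi system with the breaking and forming bonds at C7. The forecaster thought that giving up favourable contacts with the allyl bromide would raise the barrier somewhat. A delocalised carboxylate was also expected to be only a moderate nucleophile. The forecaster judged these points together and named a free energy barrier. The forecaster reasoned that the early character would keep the carbon-bromine bond stretched only moderately from its normal length, and that the forming oxygen-carbon bond would remain long.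

What can we read off the board ourselves? O1 carries the formal charge, and C3 joins a carbon of the four-membered ring. That ring carbon also bears the sulfur. C7 carries Br2 and stands next to the vinyl group. In the product O1-C7 is a new bond and C7-Br2 is lost.

As drawn, the step is an SN2 attack on an alkyl halide by a carboxylate. Energies and structures stem from OrbMol v2, which is a neural network potential. Ahead of any energy on our board, barriers start from the complex of the two partners, as gas-phase free energy (298 K and 1 atm, low modes treated after Grimme), except where stated.

How high is the step? The computation yields a barrier that comes to 14.7 kcal/mol. The blind forecast of 12.0 kcal/mol for the barrier lay 2.7 kcal/mol too low. The path was traced from a single initial conformer.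

For the bonds we need one convention: the charges and the Wiberg bond orders were computed with GFN2-xTB. We write up a bond order of 0.27 for O1-C7 at the saddle point, a bond order of 0.49 for C7-Br2 and a bond order of 1.43 for C3-O1.

Now we turn to the distances. On the leaving side we begin with C7-Br2 at 1.98 Å at the reactant end of the path. Next to it we write a C7-Br2 distance of 2.48 Å at the saddle. The guess of 2.33 Å for C7-Br2 proved 0.15 Å too short. On the attacking side our reference is an O1-C7 distance of 1.44 Å at the product end of the path. Beside that stands an O1-C7 distance of 2.06 Å at the transition state. The guess of 2.04 Å for O1-C7 turned out 0.02 Å too short. The potential mimics ωB97M-V in def2-TZVPD.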